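Question: for the step that joins `O=[C:1]=[C:2](Cl)Cl` and `CCC[CH:7]=[O:4]` into `CCC[C@H]1OC(=O)C1(Cl)Cl`, how high is the barrier, and how far does that number differ from level to level on the same optimised structures?

Answer: in `O=[C:1]=[C:2](Cl)Cl`, C1 carries an oxygen atom and is double-bonded to C2, and C2 carries both chlorine atoms. In `CCC[CH:7]=[O:4]`, C7 carries a hydrogen atom and the propyl chain and is double-bonded to O4. The product has a four-membered ring of C1, C2, C7 and O4, with the chlorine atoms still on C2, the propyl chain still on C7 and a carbonyl oxygen still on C1. Two new bonds are needed, C2-C7 and C1-O4. C2-C1 drops to a single bond, and C7-O4 drops to a single bond.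

The saddle point of this step and the minima on both sides were optimised at B3LYP-D3(BJ)/def2-SVP in the gas phase. Every other level here is a single point on those structures. Three questions are open. How high is the barrier at the level of the optimisation? What is the reaction energy there? What does each other level give for the two quantities?

Unless something else is named, an energy here is an electronic energy at B3LYP-D3(BJ)/def2-SVP in the gas phase, and a barrier is counted from the separated molecules. The calculation arrives at a barrier in electronic energy above the separated molecules at B3LYP-D3(BJ)/def2-SVP in the gas phase that comes to 15.7 kcal/mol. Between the two sides of the step stands a reaction energy in electronic energy between the separate, relaxed molecules of the two sides at B3LYP-D3(BJ)/def2-SVP in the gas phase that comes to -41.8 kcal/mol.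

The next level keeps the same functional and takes another basis set. For the saddle point it has a barrier in electronic energy above the separated molecules at B3LYP-D3(BJ)/def2-TZVP//B3LYP-D3(BJ)/def2-SVP in the gas phase that comes to 19.3 kcal/mol. For the two sides of the step there is a reaction energy in electronic energy between the separate, relaxed molecules of the two sides at B3LYP-D3(BJ)/def2-TZVP//B3LYP-D3(BJ)/def2-SVP in the gas phase that comes to -35.5 kcal/mol. Set beside the optimisation's own level, in electronic energy in the gas phase, the change from B3LYP-D3(BJ)/def2-SVP to B3LYP-D3(BJ)/def2-TZVP//B3LYP-D3(BJ)/def2-SVP raises the barrier, counted from the separated molecules, by 3.6 kcal/mol.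

The two remaining levels share one basis set and differ in functional. Take B3LYP first, which comes with a barrier in electronic energy above the separated molecules at B3LYP/6-31G(d)//B3LYP-D3(BJ)/def2-SVP in the gas phase that comes to 21.4 kcal/mol. Its value for the two sides is a reaction energy in electronic energy between the separate, relaxed molecules of the two sides at B3LYP/6-31G(d)//B3LYP-D3(BJ)/def2-SVP in the gas phase that comes to -35.6 kcal/mol. The shift reads as follows for this case: in electronic energy in the gas phase, the change from B3LYP-D3(BJ)/def2-SVP to B3LYP/6-31G(d)//B3LYP-D3(BJ)/def2-SVP raises the barrier, counted from the separated molecules, by 5.7 kcal/mol.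

Last comes M06-2X, with a barrier in electronic energy above the separated molecules at M06-2X/6-31G(d)//B3LYP-D3(BJ)/def2-SVP in the gas phase that comes to 17.5 kcal/mol. For the two sides of the step it has a reaction energy in electronic energy between the separate, relaxed molecules of the two sides at M06-2X/6-31G(d)//B3LYP-D3(BJ)/def2-SVP in the gas phase that comes to -46.1 kcal/mol. In electronic energy in the gas phase, the change from B3LYP-D3(BJ)/def2-SVP to M06-2X/6-31G(d)//B3LYP-D3(BJ)/def2-SVP raises the barrier, counted from the separated molecules, by 1.8 kcal/mol. Outside that comparison, ωB97M-V/def2-TZVP, which benchmarks usually find more accurate, gives this step a barrier of 20.7 kcal/mol and a reaction energy of -42.5 kcal/mol on the same geometries.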